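Two bonds have to be made in `Fc1ccccc1[C:1]#[N+:7][S-:3].c1coc([C:5]#[CH:9])c1>>Fc1ccccc1-[c:1]1[n:7][s:3][c:5](-c2ccco2)[cH:9]1`: C1-C9 and S3-C5. No bond has to be broken outright. One partner, `Fc1ccccc1[C:1]#[N+:7][S-:3]`, has a fluorinated benzene ring on C1, and C1 is triple-bonded to N7. N7 carries the formal positive charge and is joined to S3, which carries the formal negative charge. That makes a run of three linked atoms, C1, N7 and S3, whose two ends are the atoms that pick up new partners. The other molecule, `c1coc([C:5]#[CH:9])c1`, is an alkyne: C5 is triple-bonded to C9, C5 bears the furan ring, and C9 bears the one hydrogen.

The drawing pairs the ends in a definite way. C1 goes to C9, the end with the hydrogen, and S3 goes to C5, the end with the furan ring. In `Fc1ccccc1-[c:1]1[n:7][s:3][c:5](-c2ccco2)[cH:9]1` the fluorinated benzene ring is still on C1, the furan ring is still on C5, and C9 keeps its hydrogen. C1-N7 and C9-C5, drawn as triple bonds on the left, are ring bonds on the right, and the formal charges on N7 and S3 are gone from the drawing. The new ring has five members: one nitrogen, one sulfur and three carbons. No atom is lost, since everything on the left stands on the right.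

The step drawn here, read from left to right, is a 1,3-dipolar cycloaddition of a nitrile sulfide to an alkyne.

Unless something else is named, an energy here is an electronic energy at B3LYP-D3(BJ)/def2-SVP in the gas phase, and a barrier is counted from the complex of the two partners. In the same way, charges are IAO charges and bond orders are Wiberg bond orders in the IAO basis. Along the path the bonds change in one stage.

Now the two pairs of atoms to watch: C1 with C9, and S3 with C5. 3% into the stretch of the path in which the bonds change, the electronic energy at B3LYP-D3(BJ)/def2-SVP in the gas phase stands at 13.0 kcal/mol above the complex of the two partners; C1-C9 is 2.61 Å long (bond order 0.07), S3-C5 is 2.96 Å long (0.07).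

Where does the transition state for closing C1-C9 and S3-C5 lie? The transition state lies at 22% of the stretch of the path in which the bonds change, and judged by how far the bond changes have come, the transition state is early.

How high is the barrier to making C1-C9 and S3-C5? For these two bonds the calculation finds a barrier in electronic energy above the complex of the two partners at B3LYP-D3(BJ)/def2-SVP in the gas phase that comes to 15.6 kcal/mol. Beside it, for the same pair C1-C9 and S3-C5, stands a barrier in electronic energy above the complex of the two partners at ωB97M-V/def2-TZVP//B3LYP-D3(BJ)/def2-SVP in the gas phase that comes to 17.6 kcal/mol.

C1-C9 and S3-C5 are the bonds to read again. 25% into the stretch of the path in which the bonds change, the electronic energy at B3LYP-D3(BJ)/def2-SVP in the gas phase stands at 15.5 kcal/mol above the complex of the two partners; C1-C9 is 2.27 Å long (bond order 0.26), S3-C5 is 2.75 Å long (0.22).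

At 25% of that stretch the path is not yet at its end: the energy there lies 85.7 kcal/mol above the minimum at the product end of the path. For the whole step the calculation gives a reaction energy in electronic energy between the minima at the two ends of the path at B3LYP-D3(BJ)/def2-SVP in the gas phase that comes to -70.2 kcal/mol. On the same geometries the more reliable ωB97M-V/def2-TZVP gives this step a reaction energy of -79.3 kcal/mol.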